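`CCc1cccc([C:2]#[N+:8][S-:7])c1.[CH:3]#[CH:4]`

Which bonds have to be made and broken here: C2-C3, S7-C4, C2-N8, C3-C4? Read them off the reaction as drawn: `CCc1cccc([C:2]#[N+:8][S-:7])c1.[CH:3]#[CH:4]>>CCc1cccc(-[c:2]2[n:8][s:7][cH:4][cH:3]2)c1`. As drawn, from left to right, this step is a 1,3-dipolar cycloaddition of a nitrile sulfide to an alkyne.

Take the nitrile sulfide, `CCc1cccc([C:2]#[N+:8][S-:7])c1`. What do you see? A benzene ring carries an ethyl group and, meta to that group, a chain of three atoms: C2, N8, S7. C2 is the atom attached to the ring, and a triple bond joins it to N8 as drawn. N8 bears a positive formal charge. A single bond joins it to S7, which bears a negative formal charge and stands at the open end of the chain. The other molecule, `[CH:3]#[CH:4]`, is acetylene: C3 and C4 joined by a triple bond, each with one hydrogen.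

What sits at the reacting atoms beyond that? On C2 there is the benzene ring, with the ethyl group further out on it. S7 and N8 have no substituent, and C3 and C4 have only their hydrogens.

Which atoms meet? C2 and S7 are the two ends of the chain, and C3 and C4 are the two ends of the alkyne. C2-C3 forms and S7-C4 forms: two new bonds, one at each end of the chain. Does anything break? As drawn, no bond is lost outright, and the two bonds that change otherwise are the triple bonds C2-N8 and C3-C4.

What is new in the product, `CCc1cccc(-[c:2]2[cH:3][cH:4][s:7][n:8]2)c1`? It has a five-membered ring of C2, C3, C4, S7 and N8, in which C2-N8 and C3-C4 are now ring bonds. C2 bears the benzene ring, C3 and C4 keep one hydrogen each, and the formal charges on N8 and S7 are gone.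

B3LYP-D3(BJ)/def2-SVP for energies, geometries and harmonic frequencies alike, ideal gases at 298.15 K and 1 atm each; in this class two molecules meet at the saddle point, and barriers count from the separated molecules. A Gibbs free energy of activation adds to the electronic barrier the changes in zero-point energy, thermal enthalpy and, times minus the temperature, entropy. 6.5 kcal/mol in electronic energy, 16.9 kcal/mol in free energy: a correction of +10.4 kcal/mol. The entropy term alone comes to +10.4 kcal/mol: at the saddle point two molecules move as one unit, and free motion has turned into vibration. 337 reactions counted for the class: a median correction of +12.0 kcal/mol, four in five between +10.6 kcal/mol and +13.8 kcal/mol; here it lies under that range. A margin of 1.8 kcal/mol around the electronic barrier plus 12.0 kcal/mol took in at least four in five of these reactions: keep it for a further reaction. For this reaction the sum is 18.5 kcal/mol, the computed barrier 16.9 kcal/mol: a gap of 1.6 kcal/mol, inside the margin; the margin is the longer of that range's two sides from the median, so a reaction beyond the end nearer the median can still lie inside it.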